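Notes to self, starting at the reactant end of the path, with every bond still as drawn on the left. The step: `[cH:1]1[cH:10][n:6][n:4][cH:11][n:8]1.CC[C:7](C)=[CH2:2]>>CC[C@@:7]1(C)[C@H:11]2[N:4]=[N:6][C@H:10]([CH:1]=[N:8]2)[CH2:2]1`.

The step drawn here, read from left to right, is a Diels-Alder reaction of an azine with an alkene.

Left side, two molecules. `[cH:1]1[cH:10][n:6][n:4][cH:11][n:8]1` is a six-membered ring of three carbons and three nitrogens, and each ring carbon carries one hydrogen. Walking round it: C1, C10, N6, N4, C11, N8, back to C1. So C10 and C11 stand opposite each other, with N6 and N4 on one side of the pair and C1 and N8 on the other. `[CH2:2]=[C:7](C)CC` is the alkene: C2 is its methylene end, and C7 carries a methyl group and an ethyl group.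

Right side, one molecule. C10-C2 forms and C11-C7 forms, so two new bonds link the ring to the alkene. C10 and C11 become bridgeheads joined by three two-atom bridges: N6 and N4, C1 and N8, C2 and C7. C7 ends up with four carbon neighbours. Inside the old ring the bonding gets redrawn. N6-N4 rises to a double bond. C1-N8 rises to a double bond. C10-N6, N4-C11, C1-C10 and C11-N8 each drop to a single bond. In the alkene part, C2-C7 drops to a single bond. No bond breaks in the drawing.

Open questions. Where on the path does the transition state lie? Do C10-C2 and C11-C7 change together or one after the other? How high is the barrier, and what is the reaction energy?

Convention for these notes: the level is B3LYP-D3(BJ)/def2-SVP in the gas phase and the energies are given in electronic energy, unless something else is named; a barrier is counted from the complex of the two partners. Also, by bond order is meant the Wiberg bond order in the IAO basis, by charge the IAO charge.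

Now follow the path. The things to watch are the two gaps between the ring and the alkene, C10-C2 and C11-C7, and the energy that goes with them. At 4% of the stretch of the path in which the bonds change the electronic energy at B3LYP-D3(BJ)/def2-SVP in the gas phase is 10.5 kcal/mol above the complex of the two partners, with C10-C2 at 2.60 Å (bond order 0.06), C11-C7 at 2.68 Å (0.05).

Next to look at is the top of the climb. The transition state comes at 54% of the stretch of the path in which the bonds change, and judged by how far the bond changes have come, the transition state is central. The saddle point carries a barrier of 23.0 kcal/mol in electronic energy above the complex of the two partners at B3LYP-D3(BJ)/def2-SVP in the gas phase. The second figure for the same saddle point is a barrier of 25.3 kcal/mol in electronic energy above the complex of the two partners at ωB97M-V/def2-TZVP//B3LYP-D3(BJ)/def2-SVP in the gas phase.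

How many stages does the path have? The path runs in one stage.

That leaves the question of the two new bonds, taken one at a time. C10-C2 reaches half of its change at 56% of the stretch of the path in which the bonds change, and C11-C7 reaches half of its change at 62% of that stretch.

Now the same two contacts on the other side of the saddle point, with the energy beside them. At 74% of the stretch of the path in which the bonds change the electronic energy at B3LYP-D3(BJ)/def2-SVP in the gas phase is 16.3 kcal/mol above the complex of the two partners, with C10-C2 at 1.84 Å (bond order 0.74), C11-C7 at 2.02 Å (0.60).

At 74% of that stretch the path is not yet at its end: the energy there lies 23.5 kcal/mol above the minimum at the product end of the path. The step has a reaction energy in electronic energy between the minima at the two ends of the path at B3LYP-D3(BJ)/def2-SVP in the gas phase that comes to -7.2 kcal/mol. With the geometries unchanged, a better level, ωB97M-V/def2-TZVP, gives this step a reaction energy of -12.9 kcal/mol.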